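`C[S:3](C)=O.C1CC1[C:5](=[O:9])[O:4][OH:6]`

S3 carries two methyl groups and an oxygen atom. In the partner, C5 bears the cyclopropyl group, the carbonyl oxygen O9 and O4; O4 is joined to O6, and O6 carries H6. The reaction as drawn is `C[S:3](C)=O.C1CC1[C:5](=[O:9])[O:4][OH:6]>>C[S:3](C)(=O)=[O:6].C1CC1[C:5]([OH:9])=[O:4]`. As drawn, from left to right, this step is an oxidation of a sulfoxide to a sulfone by a peracid. The new bonds are S3-O6 and H6-O9, while O6-H6 and O6-O4 break. On the product side, O4-C5 rises to a double bond and C5-O9 drops to a single bond.

The forecaster reasoned that the already oxidized sulfur of a sulfoxide would be a poorer nucleophile than that of a sulfide. It expected a barrier above that of sulfide oxidation by the same peracid. The forecaster judged that a single concerted step with the proton moving across would temper that barrier. The forecaster argued that the weak oxygen-oxygen bond would be exchanged for a very strong sulfur-oxygen bond, and that the driving force would be large. It mistakenly expected the second oxidation of sulfur to release a little less energy than the first; the second, from sulfoxide to sulfone, is known to release more.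

What follows is electronic energy at ωB97M-V/def2-TZVP on geometries from B3LYP-D3(BJ)/def2-SVP in the gas phase wherever nothing else is named, with each barrier counted from the separated molecules. For the saddle point of this step, the calculation gives a 17.7 kcal/mol barrier in electronic energy above the separated molecules at ωB97M-V/def2-TZVP//B3LYP-D3(BJ)/def2-SVP in the gas phase. The blind forecast of 18.0 kcal/mol for the barrier in electronic energy above the separated molecules at ωB97M-V/def2-TZVP//B3LYP-D3(BJ)/def2-SVP in the gas phase lies 0.3 kcal/mol over the calculated value and counts as a hit.

The separated molecules are one possible zero; the minimum at the reactant end of the path, the complex of the two partners, is another. That second zero yields a 22.1 kcal/mol barrier in electronic energy above the complex of the two partners at ωB97M-V/def2-TZVP//B3LYP-D3(BJ)/def2-SVP in the gas phase. The same two zeros can be set apart at the level that produced the geometries. Counted from the complex of the two partners the barrier in electronic energy at B3LYP-D3(BJ)/def2-SVP in the gas phase is 7.4 kcal/mol higher than counted from the separated molecules. The depth of the complex is no sharp number here: in a double-zeta basis close partners borrow each other's basis functions, and that lowers both the complex and the transition state by a few kcal/mol against the separated molecules.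

The next thing to vary is the level of theory, with the structures held as they are. Across the levels, keeping the structures of the saddle point and of the minima on both sides as B3LYP-D3(BJ)/def2-SVP gave them, the barrier in electronic energy above the separated molecules in the gas phase is 6.0 kcal/mol at B3LYP-D3(BJ)/def2-SVP, 6.6 kcal/mol at B3LYP-D3(BJ)/def2-TZVP, 20.8 kcal/mol at M06-2X/def2-TZVP, 17.0 kcal/mol at ωB97X-D/def2-TZVP and 17.7 kcal/mol at ωB97M-V/def2-TZVP. Each shift is read against the level that produced the geometries. Within one functional, in electronic energy in the gas phase, the change from B3LYP-D3(BJ)/def2-SVP to B3LYP-D3(BJ)/def2-TZVP//B3LYP-D3(BJ)/def2-SVP moves the barrier, counted from the separated molecules, by 0.6 kcal/mol, which counts as about the same. Across functionals, in electronic energy in the gas phase, the change from B3LYP-D3(BJ)/def2-SVP to M06-2X/def2-TZVP//B3LYP-D3(BJ)/def2-SVP raises the barrier, counted from the separated molecules, by 14.8 kcal/mol. Likewise, in electronic energy in the gas phase, the change from B3LYP-D3(BJ)/def2-SVP to ωB97X-D/def2-TZVP//B3LYP-D3(BJ)/def2-SVP raises the barrier, counted from the separated molecules, by 11.0 kcal/mol.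

What remains is where the step leads. The path closes with a reaction energy of -79.9 kcal/mol in electronic energy between the minima at the two ends of the path at ωB97M-V/def2-TZVP//B3LYP-D3(BJ)/def2-SVP in the gas phase. The calculation also has a reaction energy of -65.8 kcal/mol in electronic energy between the minima at the two ends of the path at B3LYP-D3(BJ)/def2-SVP in the gas phase. The step leads to a reaction energy of -71.5 kcal/mol in electronic energy between the separate, relaxed molecules of the two sides at ωB97M-V/def2-TZVP//B3LYP-D3(BJ)/def2-SVP in the gas phase. The blind forecast of -60.0 kcal/mol for the reaction energy in electronic energy between the separate, relaxed molecules of the two sides at ωB97M-V/def2-TZVP//B3LYP-D3(BJ)/def2-SVP in the gas phase lies 11.5 kcal/mol over the calculated value.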